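Exam question: follow the step `COC[C:7](COC/[CH:6]=[CH:1]/[CH:8]=[CH2:3])=[CH2:9]>>COC[C@@:7]12COC[C@H:6]1[CH:1]=[CH:8][CH2:3][CH2:9]2` along its path from the reactant end to the product end, and state where the transition state lies and how the bonds change.

At the reactant end of the path stands the open chain `[CH2:3]=[CH:8]/[CH:1]=[CH:6]/COC[C:7](=[CH2:9])COC`, with every bond as drawn on the left. Four carbons in a row make up its conjugated part: C6 is double-bonded to C1, C1 is singly bonded to C8, and C8 is double-bonded to C3, a terminal methylene carbon. C6 carries a tether of three atoms, a methylene group, an ether oxygen and a second methylene group, and this tether ends at C7. C7 is double-bonded to C9, a second terminal methylene carbon, and it also bears a methoxymethyl group. Both reacting parts belong to one molecule, so the reaction needs no second partner.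

On the right stands `COC[C@:7]12[CH2:9][CH2:3][CH:8]=[CH:1][C@@H:6]1COC2`, drawn with a six-membered carbon ring fused to a five-membered ring that holds the oxygen atom. The methoxymethyl group stays on C7, which is now a ring-fusion carbon, and C6 is the other ring-fusion carbon.

The step drawn here, read from left to right, is an intramolecular Diels-Alder reaction.

Comparing the two drawings gives the list of bonds to follow. Two bonds form: C3-C9 joins the two methylene ends, and C6-C7 joins the two carbons that carry the tether. C8-C1 rises to a double bond. C3-C8, C1-C6 and C9-C7 each drop to a single bond. The drawings leave three things open. Where on the path does the transition state lie? How high is it? Do the two new bonds change together or one after the other?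

The level is B3LYP-D3(BJ)/def2-SVP in the gas phase and the energies are given in electronic energy, unless something else is named; a barrier is counted from the minimum at the reactant end of the path. Charges are IAO charges and bond orders are Wiberg bond orders in the IAO basis.

Seen as a whole, the path runs in one stage. The place to look at next is the top of the climb. The transition state lies at 49% of the stretch of the path in which the bonds change. As to its character, judged by how far the bond changes have come, the transition state is early. The calculation finds a barrier in electronic energy above the minimum at the reactant end of the path at B3LYP-D3(BJ)/def2-SVP in the gas phase that comes to 19.6 kcal/mol. Right beside it stands a barrier in electronic energy above the minimum at the reactant end of the path at ωB97M-V/def2-TZVP//B3LYP-D3(BJ)/def2-SVP in the gas phase that comes to 23.6 kcal/mol.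

The atoms to watch are the two pairs that carry the new bonds, C3 with C9 and C6 with C7. 50% into the stretch of the path in which the bonds change, the electronic energy at B3LYP-D3(BJ)/def2-SVP in the gas phase stands at 19.5 kcal/mol above the minimum at the reactant end of the path; C3-C9 is 2.23 Å long (bond order 0.40), C6-C7 is 2.25 Å long (0.32).

How does each of the two new bonds run over the stretch as a whole? C3-C9 is half changed at 55% of the stretch of the path in which the bonds change, and C6-C7 is half changed at 60% of that stretch.

The next place to look is on the product side of the saddle point, at the same two pairs of atoms. 99% into the stretch of the path in which the bonds change, the electronic energy at B3LYP-D3(BJ)/def2-SVP in the gas phase stands at 19.6 kcal/mol below the minimum at the reactant end of the path; C3-C9 is 1.62 Å long (bond order 0.97), C6-C7 is 1.69 Å long (0.88). At 99% of that stretch the path is not yet at its end: the energy there lies 12.5 kcal/mol above the minimum at the product end of the path. The calculation gives a reaction energy in electronic energy between the minima at the two ends of the path at B3LYP-D3(BJ)/def2-SVP in the gas phase that comes to -32.1 kcal/mol.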